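What barrier, what lengths of the two forming bonds and what kind of transition state belong to the step `C[c:2]1[n:9][n:1][cH:11][n:6][n:10]1.c1ccc(C[CH:5]=[CH2:8])cc1>>C[C@:2]12[N:9]=[N:1][C@H:11]([N:6]=[N:10]1)[CH2:8][C@H:5]2Cc1ccccc1`? The forecaster could see the structures, the bonds that change, the level and the medium; it could see no number of the calculation.

As drawn, from left to right, this step is a Diels-Alder reaction of an azine with an alkene or allene.

Partner A is `C[c:2]1[n:9][n:1][cH:11][n:6][n:10]1`, which bears N1, C2, N6, N9, N10 and C11, and partner B is `[CH2:8]=[CH:5]Cc1ccccc1`, which bears C5 and C8. Partner A is a six-membered ring of four nitrogen atoms and two carbon atoms. The methyl group stands on C2, and a hydrogen stands on C11. In partner B the benzyl group stands on C5, which is doubly bonded to the methylene end, C8. Two bonds form, C2-C5 and C11-C8, and C5-C8 drops to a single bond. In the ring, C2-N9, C2-N10, N1-C11 and N6-C11 each drop to a single bond, while N9-N1 and N10-N6 each rise to a double bond.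

The forecaster reasoned that the ring would act as an electron-poor diene and that the alkene would be the electron-rich two-carbon partner. The forecaster assumed that a low-lying empty orbital on the ring and a filled orbital on the alkene would drive the step. The forecaster reasoned that an alkene without a donor heteroatom should pay for that lack in the barrier. The forecaster thought that C11 would be the more exposed and electrophilic terminus, with only its hydrogen. It reasoned that C8 would be the more nucleophilic end of the alkene. So C11-C8 should be the shorter bond at the transition state. The forecaster argued that the methyl group on C2 would donate electron density and that the two substituents would hold the other bond back. So C2-C5 should be the longer one. The forecaster expected a small orbital gap and a strongly exothermic reaction to leave both forming bonds long at the transition state. That should make the transition state early, with a geometry close to the separated molecules.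

Now the calculation. The saddle point has a single imaginary frequency of 441i cm-1, and the path has a single stage.

How far apart are the reacting carbons there? On the side of the methyl group, the optimised structure has C2-C5 measuring 2.25 Å at the transition state. The forecast of 2.38 Å for C2-C5 proved 0.13 Å too long, which counts as a hit. At the carbon with the hydrogen, the saddle point shows C11-C8 measuring 2.08 Å. The forecast of 2.17 Å for C11-C8 proved 0.09 Å too long, which counts as a hit. For scale, the path ends with C2-C5 measuring 1.57 Å at the product end of the path and C11-C8 measuring 1.55 Å. In the motion across the saddle point, C2-C5 makes up 40% of the stretching of the two forming bonds in the imaginary mode, and C11-C8 makes up 60% of the stretching of the two forming bonds in the imaginary mode.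

How far have the bonds come? The bond orders are of Wiberg's kind, in the IAO basis and the charges are IAO charges, at B3LYP-D3(BJ)/def2-SVP. The new bonds appear as C2-C5 with a bond order of 0.32 at the transition state and C11-C8 with a bond order of 0.40. Within partner A, the nitrogen-nitrogen bonds appear as N10-N6 with a bond order of 1.61 and N9-N1 with a bond order of 1.59. The alkene bond of partner B stands as C5-C8 with a bond order of 1.50. C2-C5 has made 34% of its change in bond order, and C11-C8 has made 42% of its change in bond order. The two forming bonds have made 38% of their change in bond order on average. The same structure has a synchronicity of 0.89 at the transition state. The blind forecast that the transition state would be early holds: the transition state is early.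

The energies remain. Unless something else is named, an energy here is an electronic energy at ωB97M-V/def2-TZVP on geometries from B3LYP-D3(BJ)/def2-SVP in the gas phase and a barrier is counted from the separated molecules. The frontier orbitals of the partners come into it here, with the HOMO of partner B at -6.7 eV at B3LYP-D3(BJ)/def2-SVP and the LUMO of partner A at -3.0 eV at B3LYP-D3(BJ)/def2-SVP. The gap from the HOMO of partner A to the LUMO of partner B at B3LYP-D3(BJ)/def2-SVP, 6.2 eV, is larger than the gap from the HOMO of partner B to the LUMO of partner A at B3LYP-D3(BJ)/def2-SVP, 3.7 eV. At the saddle point, partner A has taken up 0.14 e of charge at the transition state, and partner B has given up 0.14 e of charge at the transition state.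

Reaching the shapes of the saddle point carries a price for both partners. The 19.7 kcal/mol of electronic energy to distort partner A, the 10.4 kcal/mol of electronic energy to distort partner B and the electronic interaction energy of -20.6 kcal/mol between them add up to the barrier of 9.5 kcal/mol in electronic energy above the separated molecules at B3LYP-D3(BJ)/def2-SVP in the gas phase. For the whole step, the calculation arrives at a -26.8 kcal/mol reaction energy at ωB97M-V/def2-TZVP//B3LYP-D3(BJ)/def2-SVP in the gas phase, in electronic energy, between the separate, relaxed molecules of the two sides.

What does a continuum medium do to the climb? At B3LYP-D3(BJ)/def2-SVP, in electronic energy, the SMD (solvation model based on density) continuum model of toluene in place of the gas phase raises the barrier, counted from the separated molecules, by 2.3 kcal/mol. At B3LYP-D3(BJ)/def2-SVP, in electronic energy, a conductor-like polarizable continuum model of acetonitrile in place of the gas phase lowers the barrier, counted from the separated molecules, by 1.1 kcal/mol.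

Last comes the height of the barrier across the methods. The barrier in electronic energy above the separated molecules in the gas phase, always with the saddle point and the minima on both sides as optimised at B3LYP-D3(BJ)/def2-SVP, comes to 9.5 kcal/mol at B3LYP-D3(BJ)/def2-SVP, 12.7 kcal/mol at B3LYP-D3(BJ)/def2-TZVP, 13.3 kcal/mol at M06-2X/def2-TZVP, 6.4 kcal/mol at PBE0-D3(BJ)/def2-SVP and 13.7 kcal/mol at ωB97M-V/def2-TZVP. The blind forecast of 22.0 kcal/mol for the barrier in electronic energy above the separated molecules at ωB97M-V/def2-TZVP//B3LYP-D3(BJ)/def2-SVP in the gas phase proved 8.3 kcal/mol too high.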